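`C[N:7]=[CH2:3].C/[CH:4]=[N:9]\N`

In the first molecule, N7 bears a methyl group and is double-bonded to C3, a methylene end with two hydrogens. In the second molecule, C4 bears a methyl group and one hydrogen and is double-bonded to N9, which bears an amino group. As drawn, the reaction is `C[N:7]=[CH2:3].C/[CH:4]=[N:9]\N>>C[N:7]1[CH2:3][N:9](N)[CH:4]1C`. C3-N9 forms and N7-C4 forms, while C3-N7 drops to a single bond and C4-N9 drops to a single bond. The drawn product `C[CH:4]1[N:7](C)[CH2:3][N:9]1N` is a ring of four atoms, running N7, C3, N9, C4, with the methyl group on N7, the amino group on N9 and the methyl group on C4 kept.

The forecaster reasoned that a synchronous closure of two polar double bonds across such a ring would be unfavourable. To the forecaster the polarity of the partners would tell which bond comes first. It reasoned that the bare methylene carbon C3 would be the more electrophilic carbon. The forecaster argued that the amino group would make N9 a good nucleophilic nitrogen. The forecaster expected N9 to attack C3 and N7 to swing over onto C4 only after C3-N9 was substantially formed. Negative charge should build on N7 and positive charge on C4. The forecaster pictured a single transition state on a path with two recognisable stages, bond formation and then ring closure. The transition state should lie roughly midway in the overall progress. The forecaster reasoned that a forced closure out of a weakly bound complex would need a barrier above those of ordinary cycloadditions.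

Unless something else is named, an energy here is an electronic energy at B3LYP-D3(BJ)/def2-SVP in the gas phase, and a barrier is counted from the complex of the two partners. Further, by bond order is meant the Wiberg bond order in the IAO basis. The two bonds to watch are C3-N9 and N7-C4. 50% into the stretch of the path in which the bonds change, the electronic energy at B3LYP-D3(BJ)/def2-SVP in the gas phase stands at 46.2 kcal/mol above the complex of the two partners; C3-N9 is 1.60 Å long (bond order 0.68), N7-C4 is 2.51 Å long (0.08).

Where does the transition state lie? The transition state lies at 65% of the stretch of the path in which the bonds change. The blind forecast that the transition state would be central does not hold: judged by how far the bond changes have come at the transition state, 64% on average (under 40% early, over 60% late), the transition state is late; the per cent of the stretch says where it lies on the way, which is another measure.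

How high is the transition state? The calculation gives a 54.5 kcal/mol barrier in electronic energy above the complex of the two partners at ωB97M-V/def2-TZVP//B3LYP-D3(BJ)/def2-SVP in the gas phase. Next to it stands a 51.4 kcal/mol barrier in electronic energy above the complex of the two partners at B3LYP-D3(BJ)/def2-SVP in the gas phase. The blind forecast of 33.0 kcal/mol for the barrier in electronic energy above the complex of the two partners at B3LYP-D3(BJ)/def2-SVP in the gas phase came out 18.4 kcal/mol too low.

Do C3-N9 and N7-C4 change together or one after the other? The blind forecast that C3-N9 would change before N7-C4 along the path holds: along the path N7-C4 lags behind C3-N9. In figures, C3-N9 is half changed at 40% of the stretch of the path in which the bonds change, and N7-C4 is half changed at 72% of that stretch. As for the course of the path, the blind forecast that the path would run in two stages does not hold: the path runs in one stage.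

N7-C4 is now the bond to look at, with C3-N9 beside it. 76% into the stretch of the path in which the bonds change, the electronic energy at B3LYP-D3(BJ)/def2-SVP in the gas phase stands at 49.1 kcal/mol above the complex of the two partners; C3-N9 is 1.45 Å long (bond order 0.96), N7-C4 is 2.15 Å long (0.56). At 76% of that stretch the path is not yet at its end: the energy there lies 47.5 kcal/mol above the minimum at the product end of the path. For the whole step there is a reaction energy in electronic energy between the minima at the two ends of the path at B3LYP-D3(BJ)/def2-SVP in the gas phase that comes to 1.6 kcal/mol.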